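`C/[N+:6]([O-:7])=[CH:2]/C1CC1.O=C1OC[CH:4]=[CH:8]1`

How high is the barrier of this step, if one saddle point can be quoted as so many different numbers?

Let us start with what the drawing shows, before any energy comes in. On the nitrone side, C2 carries a hydrogen and a cyclopropyl group and is doubly bonded to N6. N6 carries a methyl group and O7, with a positive formal charge on N6 and a negative one on O7. The other partner is a five-membered lactone. C8 is bonded to the carbonyl carbon of its ring, C4 is bonded to the ring's methylene group, and C8 and C4 share the double bond. The whole change is drawn as `C/[N+:6]([O-:7])=[CH:2]/C1CC1.O=C1OC[CH:4]=[CH:8]1>>C[N:6]1[O:7][C@@H:4]2COC(=O)[C@@H:8]2[C@H:2]1C1CC1`. Two bonds form, C2-C8 and O7-C4. C2-N6 drops to a single bond, and so does C8-C4.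

The step drawn here, read from left to right, is a 1,3-dipolar cycloaddition of a nitrone to an alkene.

From these structures alone, what would one expect? The forecaster reasoned that conjugation to the carbonyl should stabilise the pi bond of C8-C4. It reasoned that a double bond held inside a ring with a substituent at each end should push the barrier above that of a simple terminal alkene. The forecaster argued that exchanging pi bonds for new single bonds and closing a ring should release energy. The forecaster expected the lost conjugation on the lactone to temper that gain.

Now we need one fixed reference for every energy. Unless something else is named, an energy here is an electronic energy at ωB97M-V/def2-TZVP on geometries from B3LYP-D3(BJ)/def2-SVP in the gas phase and a barrier is counted from the separated molecules. This step's numbers are for its endo transition state, which lies above the exo one. The calculation arrives at a barrier of 8.9 kcal/mol at ωB97M-V/def2-TZVP//B3LYP-D3(BJ)/def2-SVP in the gas phase, in electronic energy, above the separated molecules. The blind forecast of 15.0 kcal/mol for the barrier in electronic energy above the separated molecules at ωB97M-V/def2-TZVP//B3LYP-D3(BJ)/def2-SVP in the gas phase lies 6.1 kcal/mol over the calculated value.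

Next comes the starting point of the count. The same saddle point carries a barrier of 19.9 kcal/mol at ωB97M-V/def2-TZVP//B3LYP-D3(BJ)/def2-SVP in the gas phase, in electronic energy, above the complex of the two partners. Counted from the complex of the two partners the barrier in electronic energy at B3LYP-D3(BJ)/def2-SVP in the gas phase is 14.4 kcal/mol higher than counted from the separated molecules. One caution: in a basis of this size each partner borrows the other's basis functions once the two are close, which lowers the complex and the transition state by a few kcal/mol against the separated molecules (basis-set superposition).

Now keep every geometry as it is and change only the method. On the geometries optimised at B3LYP-D3(BJ)/def2-SVP, the saddle point's and those of the minima on both sides, the barrier in electronic energy above the separated molecules in the gas phase comes to 3.9 kcal/mol at B3LYP-D3(BJ)/def2-SVP, 2.3 kcal/mol at PBE0-D3(BJ)/def2-SVP, 8.3 kcal/mol at PBE0-D3(BJ)/def2-TZVP, 11.8 kcal/mol at ωB97X-D/def2-TZVP and 8.9 kcal/mol at ωB97M-V/def2-TZVP. Each of these can be set against the level that supplied the geometries. First, from B3LYP-D3(BJ)/def2-SVP to PBE0-D3(BJ)/def2-SVP//B3LYP-D3(BJ)/def2-SVP the barrier, counted from the separated molecules, falls by 1.6 kcal/mol; both barriers are in electronic energy in the gas phase. Next, from B3LYP-D3(BJ)/def2-SVP to PBE0-D3(BJ)/def2-TZVP//B3LYP-D3(BJ)/def2-SVP the barrier, counted from the separated molecules, rises by 4.4 kcal/mol; both barriers are in electronic energy in the gas phase. Then, from B3LYP-D3(BJ)/def2-SVP to ωB97X-D/def2-TZVP//B3LYP-D3(BJ)/def2-SVP the barrier, counted from the separated molecules, rises by 7.9 kcal/mol; both barriers are in electronic energy in the gas phase.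

The surroundings come last. At B3LYP-D3(BJ)/def2-SVP, in electronic energy, a conductor-like polarizable continuum model of acetonitrile in place of the gas phase raises the barrier, counted from the separated molecules, by 5.0 kcal/mol, and at B3LYP-D3(BJ)/def2-SVP, in electronic energy, the SMD (solvation model based on density) continuum model of acetonitrile in place of the gas phase raises the barrier, counted from the separated molecules, by 4.8 kcal/mol. For a second solvent, at B3LYP-D3(BJ)/def2-SVP, in electronic energy, a conductor-like polarizable continuum model of toluene in place of the gas phase raises the barrier, counted from the separated molecules, by 2.5 kcal/mol, and at B3LYP-D3(BJ)/def2-SVP, in electronic energy, the SMD (solvation model based on density) continuum model of toluene in place of the gas phase raises the barrier, counted from the separated molecules, by 3.2 kcal/mol.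

Where does the step lead? The calculation finds a reaction energy of -32.1 kcal/mol at ωB97M-V/def2-TZVP//B3LYP-D3(BJ)/def2-SVP in the gas phase, in electronic energy, between the separate, relaxed molecules of the two sides. The blind forecast of -31.0 kcal/mol for the reaction energy in electronic energy between the separate, relaxed molecules of the two sides at ωB97M-V/def2-TZVP//B3LYP-D3(BJ)/def2-SVP in the gas phase lies 1.1 kcal/mol over the calculated value and counts as a hit. The path has a reaction energy of -20.0 kcal/mol at ωB97M-V/def2-TZVP//B3LYP-D3(BJ)/def2-SVP in the gas phase, in electronic energy, between the minima at the two ends of the path. The same path shows a reaction energy of -13.0 kcal/mol at B3LYP-D3(BJ)/def2-SVP in the gas phase, in electronic energy, between the minima at the two ends of the path.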